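Which bonds have to be made and broken to carry the two molecules on the left of `Cl[C:6]1=[CH:1][CH:5]=[CH:9]C1.O=C[C:2](Cl)=[CH2:7]>>O=C[C@:2]1(Cl)[C@H:9]2C[C@:6](Cl)([CH:1]=[CH:5]2)[CH2:7]1` into the one on the right? Two bonds form, C6-C7 and C9-C2, and C6-C1, C5-C9 and C7-C2 each drop to a single bond.

The step drawn here, read from left to right, is a Diels-Alder reaction.

What are the partners? You have `Cl[C:6]1=[CH:1][CH:5]=[CH:9]C1` as the diene: a five-membered carbon ring with one double bond between C6 and C1 and another between C5 and C9, while an unlabelled methylene carbon links C9 back to C6. C6 carries a chlorine, and C1, C5 and C9 each carry one hydrogen. The diene therefore has a chlorine-bearing end, C6, and a hydrogen-bearing end, C9.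

The other partner, `[CH2:7]=[C:2](Cl)C=O`, is a three-carbon aldehyde with its double bond between C2 and C7. What sits on those two atoms? C7 is a methylene end with two hydrogens, and C2 bears a chlorine and the aldehyde group.

How do the ends pair up? C7 bonds to C6, and C2 bonds to C9. Between the two inner atoms of the diene, C1-C5 rises to a double bond: it is drawn single in the diene and double in `O=C[C@@]1(Cl)C[C@@]2(Cl)C=C[C@@H]1C2`. Does any bond break outright? None does, and every atom of both molecules stays in the product.

What is new in the product is a six-membered carbon ring of C6, C7, C2, C9, C5 and C1, bridged between C6 and C9 by the methylene carbon. C6 now bears its chlorine and three carbons, and C2 bears its chlorine, the aldehyde group and two ring carbons.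

In the calculation the transition state is endo, with the aldehyde's carbonyl group s-cis to the C2-C7 double bond, and at that saddle point the reacting atoms form a ring of six atoms.

Counted from the separated molecules: electronic energies, gas phase, geometries from B3LYP-D3(BJ)/def2-SVP throughout. +0.3 kcal/mol: by so much this step's barrier moves from M06-2X/def2-TZVP, 11.8 kcal/mol, to ωB97M-V/def2-TZVP, 12.1 kcal/mol. In its class, 3,831 steps computed alike, the same change comes to +0.7 kcal/mol in the median and to between -0.2 kcal/mol and +1.2 kcal/mol in eight of ten: this step lies inside that span. Add the class's median to a barrier at M06-2X/def2-TZVP: in eight of ten or more of these steps the sum lay within 0.9 kcal/mol of the barrier at ωB97M-V/def2-TZVP; on a next step of the class allow for as much. This step's own sum, 12.5 kcal/mol, misses its barrier at ωB97M-V/def2-TZVP by 0.4 kcal/mol: within the allowance.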